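The forecaster could see the drawn structures and the list of bonds that change, and it could see no number from any calculation. In the reactant `[CH2:4]=[CH:3][C:1](=[OH+])/[CH:2]=[CH:6]/[c:9]1ccccc1`, C1 bears the protonated oxygen and two arms: one runs through C3 to a methylene end at C4, the other through C2 to C6, which carries the phenyl ring at C9. The product `O[C:1]1=[CH:2][C@@H:6]([c:9]2ccccc2)[CH2:4][CH+:3]1` is a five-membered ring. C4-C6 is the new bond that closes it. What the drawings cannot tell is how high the pass is, how long the new bond is at the saddle point, and where that saddle lies between the two ends.

The forecaster reasoned that the phenyl on C6 would share the positive charge in the reactant and would be cut off from it in the product. It thought the ring closure would trade that wider delocalisation for a smaller allyl cation. That loss of conjugation should push the barrier up, and the forecaster expected a value in keeping with other cationic electrocyclizations. The forecaster pictured an ordinary electrocyclic saddle point with the new bond still long. It expected a roughly thermoneutral to mildly uphill step, and it concluded that the saddle point should sit near the middle of the path.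

Each of these claims now needs its number, and the terms have to be fixed before any height can be named: what follows is free energy (harmonic, 1 atm) at ωB97M-V/def2-TZVP on geometries from B3LYP-D3(BJ)/def2-SVP in the gas phase wherever nothing else is named, with each barrier counted from the minimum at the reactant end of the path. Does the path need one barrier or several? The path runs in one stage. What separates the two ends? For the whole step there is a reaction energy in free energy (harmonic, 1 atm) between the minima at the two ends of the path at ωB97M-V/def2-TZVP//B3LYP-D3(BJ)/def2-SVP in the gas phase that comes to 9.9 kcal/mol. At this level the step is further uphill than the forecaster expected. And how high is the pass between the open cation and the ring? The calculation arrives at a barrier of 21.4 kcal/mol in free energy (harmonic, 1 atm) above the minimum at the reactant end of the path at ωB97M-V/def2-TZVP//B3LYP-D3(BJ)/def2-SVP in the gas phase. The blind forecast of 20.0 kcal/mol for the barrier in free energy (harmonic, 1 atm) above the minimum at the reactant end of the path at ωB97M-V/def2-TZVP//B3LYP-D3(BJ)/def2-SVP in the gas phase lies 1.4 kcal/mol under the calculated value and counts as a hit.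

A length at the saddle point means little without a yardstick. For the new bond, the optimised ring supplies C4-C6 measuring 1.54 Å at the product end of the path. The saddle point then shows C4-C6 measuring 1.96 Å at the transition state. The forecast of 2.15 Å for C4-C6 is 0.19 Å longer than the calculated value.

A distance alone leaves open where the saddle lies, and the electrons have to be asked as well. For what comes now, the charges are IAO charges and the bond orders are of Wiberg's kind, in the IAO basis, at B3LYP-D3(BJ)/def2-SVP. Do the two ends of the new bond alter their charge on the way to the saddle point? The starting structure has C4 with a charge of -0.19 e at the reactant end of the path and C6 with a charge of 0.00 e. The saddle point has C4 with a charge of -0.20 e at the transition state and C6 with a charge of -0.05 e.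

How far has each changing bond come? Along the vinyl arm, the calculation shows a C4-C3 bond order of 1.38 beside a C3-C1 bond order of 1.31. The arm bearing the phenyl ring has a C2-C6 bond order of 1.25 and, out to the ring, a C6-C9 bond order of 1.12. Over the whole step, the drawings also show C1-C2 rising to a double bond and the bond from C1 to oxygen dropping to a single bond. The new bond itself carries a C4-C6 bond order of 0.51. C4-C6 has made 51% of its change in bond order. The blind forecast that the transition state would be central holds: the saddle point is central.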